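Student: How much does the barrier of this step depend on the level of theory?

Tutor: Let us begin with the bonds in `CC[N+:2](=[CH2:7])[O-:6].CO/[CH:4]=[CH:3]/C>>CC[N:2]1[CH2:7][C@@H:4](OC)[C@H:3](C)[O:6]1`, where two have to be made: C7-C4 forms and O6-C3 forms. No bond is drawn as breaking outright; C7-N2 drops to a single bond and C4-C3 drops to a single bond. The step drawn here, read from left to right, is a 1,3-dipolar cycloaddition of a nitrone to an alkene.

Now read the partners from the drawing. C7 is the methylene end of the dipole, N2 carries the ethyl group, and O6 carries the negative charge. On the alkene, C4 carries the methoxy group and C3 carries the methyl group. The product ring holds five atoms: N2, C7, C4, C3 and O6.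

At the saddle point the reacting atoms form a ring of five atoms, and the transition state is exo. Endo and exo go by the alkene's methyl group here, and not by its ether group. The saddle point and the minima on both sides were optimised at B3LYP-D3(BJ)/def2-SVP. Every other level is a single point on those geometries. That turns your question into two. How high is the barrier at each of the other levels? And how far does each stand from the barrier at the geometry's own level?

For the answer, the level is B3LYP-D3(BJ)/def2-SVP in the gas phase, the energies are given in electronic energy and a barrier is counted from the separated molecules, unless something else is named. On the optimised structures, the step has a 10.7 kcal/mol barrier at B3LYP-D3(BJ)/def2-SVP in the gas phase, in electronic energy, above the separated molecules.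

Take the single points one by one. The first of them yields a 17.4 kcal/mol barrier at B3LYP/6-31G(d)//B3LYP-D3(BJ)/def2-SVP in the gas phase, in electronic energy, above the separated molecules. With the second, the step has a 15.7 kcal/mol barrier at ωB97M-V/def2-TZVP//B3LYP-D3(BJ)/def2-SVP in the gas phase, in electronic energy, above the separated molecules. The third yields an 18.3 kcal/mol barrier at ωB97X-D/def2-TZVP//B3LYP-D3(BJ)/def2-SVP in the gas phase, in electronic energy, above the separated molecules.

Now the reaction energies, starting from the geometry's own level. The calculation gives a -28.9 kcal/mol reaction energy at B3LYP-D3(BJ)/def2-SVP in the gas phase, in electronic energy, between the separate, relaxed molecules of the two sides. The first single point yields a -24.6 kcal/mol reaction energy at B3LYP/6-31G(d)//B3LYP-D3(BJ)/def2-SVP in the gas phase, in electronic energy, between the separate, relaxed molecules of the two sides. With the second, the step has a -33.2 kcal/mol reaction energy at ωB97M-V/def2-TZVP//B3LYP-D3(BJ)/def2-SVP in the gas phase, in electronic energy, between the separate, relaxed molecules of the two sides. The third yields a -29.3 kcal/mol reaction energy at ωB97X-D/def2-TZVP//B3LYP-D3(BJ)/def2-SVP in the gas phase, in electronic energy, between the separate, relaxed molecules of the two sides.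

That leaves the shift of each barrier against the geometry's own level, taken in the same order.

Set against B3LYP-D3(BJ)/def2-SVP, B3LYP/6-31G(d)//B3LYP-D3(BJ)/def2-SVP raises the barrier, counted from the separated molecules, by 6.7 kcal/mol; both barriers are in electronic energy in the gas phase.

Set against B3LYP-D3(BJ)/def2-SVP, ωB97M-V/def2-TZVP//B3LYP-D3(BJ)/def2-SVP raises the barrier, counted from the separated molecules, by 5.0 kcal/mol; both barriers are in electronic energy in the gas phase.

Set against B3LYP-D3(BJ)/def2-SVP, ωB97X-D/def2-TZVP//B3LYP-D3(BJ)/def2-SVP raises the barrier, counted from the separated molecules, by 7.6 kcal/mol; both barriers are in electronic energy in the gas phase.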